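Given the reaction `C[C:1](OC[CH:5]=[CH2:7])([OH:2])[C:8](N)=O>>C[C:1](OC[CH:5]([C:8](N)=O)[CH3:7])=[O:2]`, how high is the barrier, and what is the reaction energy? The convention for the answer is this: barriers are counted from the reactant as the data set optimised it on its own; unless something else is named they are given in electronic energy, in the gas phase, at B3LYP-D3/TZVP. The saddle point and the energies, at B3LYP-D3/TZVP, come from the RGD1 data set, which assigned the saddle point to this reaction with a trained classifier and reports no path followed from it at a DFT level; ours, on the data set's geometries, are the bond orders and charges, at B3LYP-D3(BJ)/def2-SVP.

Which bonds change? In the reactant, C1 carries a methyl group, a hydroxyl group made of O2 and H2, the carbamoyl carbon C8 and an ether oxygen. That oxygen is joined through a methylene group to C5 of the alkene, whose other carbon is C7. In the product, the former H2 sits on C7 and C8 sits on C5. So C7-H2 forms and C5-C8 forms, while O2-H2 breaks and C1-C8 breaks. C1-O2 rises to a double bond, and C5-C7 drops to a single bond. The product is one molecule, an acetate ester with a branched amide chain.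

What kind of transition state does this ask for? The reacting atoms O2, H2, C7, C5, C8 and C1 form a ring of six atoms. Hydrogen and carbamoyl group are handed from the one carbon-oxygen unit to the two alkene carbons within that ring.

What would one expect from the structures alone? The forecaster reasoned that moving a carbon group in such a ring should be harder than moving a hydrogen, since the migrating carbon would have to bridge two carbons with poor overlap. It reasoned that the carbamoyl group should tolerate partial detachment, and that the carbonyl forming at C1 would push the breaking bond. The forecaster expected the cleavage of the carbon-carbon bond to be well advanced, with a strongly stretched distance. The hydrogen was expected to stand roughly in the middle between its two partners. The barrier should therefore be high despite a favourable reaction energy, in the forecaster's view.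

How high is the barrier? The calculation gives a barrier of 65.4 kcal/mol in electronic energy at B3LYP-D3/TZVP in the gas phase (above the reactant as the data set optimised it on its own). On the height: the blind forecast of 46.0 kcal/mol for the barrier in electronic energy at B3LYP-D3/TZVP in the gas phase (above the reactant as the data set optimised it on its own) came out 19.4 kcal/mol too low.

Where do the atoms stand at the saddle point? The calculation gives 1.26 Å for C7-H2 and 2.21 Å for C5-C8 and 1.38 Å for O2-H2 and 1.93 Å for C1-C8 at the transition state. On the hydrogen's new bond: the forecast of 1.35 Å for C7-H2 came out 0.09 Å too long, which counts as a hit. On the breaking carbon-carbon bond: the forecast of 2.15 Å for C1-C8 came out 0.22 Å too long.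

How far has each bond changed? A word on the measure: by bond order is meant the Wiberg bond order in the IAO basis, by charge the IAO charge, at B3LYP-D3(BJ)/def2-SVP on the data set's geometries. For the hydrogen, O2-H2 has made 62% of its change in bond order at the transition state, and C7-H2 has made 57% of its change in bond order. For the carbamoyl carbon, C1-C8 has made 47% of its change in bond order, and C5-C8 has made 32% of its change in bond order. On the two forming bonds: C7-H2 is further along than C5-C8 at the transition state. Over the whole ring, on average the four forming and breaking bonds stand at 50% of their change in bond order at the transition state, and this is a central transition state. The two bonds that change in order only show a bond order of 1.38 for C1-O2 at the transition state and a bond order of 1.34 for C5-C7.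

How is the charge spread over the hydrogen and its partners? The calculation gives a charge of 0.25 e on H2, a charge of -0.46 e on O2 and a charge of -0.39 e on C7.

What of the two sides in energy? The calculation gives a reaction energy of -32.1 kcal/mol in electronic energy at B3LYP-D3/TZVP in the gas phase (between the molecules of the two sides, each as the data set optimised it on its own). For the way back it gives a reverse barrier in electronic energy at B3LYP-D3/TZVP in the gas phase (above the product as the data set optimised it on its own) that comes to 97.5 kcal/mol.

In short: a barrier of 65.4 kcal/mol in electronic energy at B3LYP-D3/TZVP in the gas phase (above the reactant as the data set optimised it on its own); a reaction energy of -32.1 kcal/mol in electronic energy at B3LYP-D3/TZVP in the gas phase (between the molecules of the two sides, each as the data set optimised it on its own).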